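`C[N-:2][N+:9]#[C:6]C(F)(F)F.CC[C:8]#[C:4]C`

Two bonds have to be made here, C6-C4 and N2-C8: `C[N-:2][N+:9]#[C:6]C(F)(F)F.CC[C:8]#[C:4]C>>CC[c:8]1[n:2](C)[n:9][c:6](C(F)(F)F)[c:4]1C`. The step drawn here, read from left to right, is a 1,3-dipolar cycloaddition of a nitrile imine to an alkyne.

Take the nitrile imine, `C[N-:2][N+:9]#[C:6]C(F)(F)F`, as a synthetic chemist reads it. N2 carries a methyl group and the formal negative charge. N9 stands next to it, has no substituent and carries the formal positive charge. C6 is joined to N9 by a triple bond as drawn and carries the trifluoromethyl group. N2 and C6 are the two ends of the three-atom stretch N2, N9, C6, and those two ends are the atoms that take on new neighbours.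

The alkyne, `CC[C:8]#[C:4]C`, is an open-chain molecule with alkyl groups at both ends of its triple bond. C8 carries an ethyl group and C4 carries a methyl group, and neither carbon has a hydrogen on it. C4-C8 is the triple bond.

The labels say which end meets which. C6, with its trifluoromethyl group, bonds to C4, the carbon with the methyl group. N2, with its methyl group, bonds to C8, the carbon with the ethyl group. Nothing in the drawing is cut outright: every atom keeps the neighbours it started with.

The new thing in the product, `CC[c:8]1[c:4](C)[c:6](C(F)(F)F)[n:9][n:2]1C`, is a five-membered pyrazole ring. C4 now bears C6 beside its methyl group, and C8 bears N2 beside its ethyl group. C6-N9 and C4-C8, triple bonds on the left of the drawing, are now ring bonds, and the product is drawn neutral at every atom.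

Counted from the separated molecules: electronic energies, gas phase, geometries from B3LYP-D3(BJ)/def2-SVP throughout. -7.2 kcal/mol: by so much this step's barrier moves from B3LYP/def2-SVP, 12.5 kcal/mol, to B3LYP-D3(BJ)/def2-SVP, 5.3 kcal/mol. The class's own record, 107 steps computed alike: a median move of -5.9 kcal/mol, eight of ten from -7.5 kcal/mol to -4.8 kcal/mol: this step lies inside that span. What to allow for on a next step of this class computed alike: 1.6 kcal/mol around the barrier at B3LYP/def2-SVP with the class's median added, as in eight of ten or more of these steps. This step's own sum, 6.6 kcal/mol, misses its barrier at B3LYP-D3(BJ)/def2-SVP by 1.3 kcal/mol: within the allowance; without the median added the miss is 7.2 kcal/mol; this step is one of the 107 steps counted.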